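How high is the barrier when the substrate meets the fluorobenzyl bromide? The step as drawn: `O(C)C(CC[C@H](C(C)=C)[C:5]([O-:8])=O)=O.c1c(ccc(c1)F)[CH2:6][Br:2]>>CC(=C)[C@H]([C:5]([O:8][CH2:6]c1ccc(cc1)F)=O)CCC(=O)OC.[Br-:2]`. The step is an SN2 attack on an alkyl halide by a carboxylate.

Reading the structures first: O8 carries the formal negative charge of the carboxylate, and C5 is the carboxylate carbon. C5 is bonded to a stereocentre that also bears an isopropenyl group and a two-carbon chain ending in a methyl ester. C6 is a methylene carbon between Br2 and a benzene ring with fluorine para to it. As drawn, one bond forms and one breaks: O8-C6 forms and C6-Br2 breaks. Open questions for the saddle point: how long are these two bonds, how much bonding does each hold, and which partner gives electrons?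

Take the breaking bond: the computation yields a C6-Br2 distance of 1.98 Å at the path's start and C6-Br2 measuring 2.47 Å at the saddle point. And the forming bond? The optimised structures have O8-C6 measuring 2.07 Å in the transition state and O8-C6 measuring 1.46 Å at the product end.

Next, the bonding itself; GFN2-xTB provided the Wiberg bond orders and the charges. The two reacting bonds come out with a bond order of 0.29 for O8-C6 in the transition state and a bond order of 0.49 for C6-Br2. Right beside them sits C5-O8, drawn single on both sides of the reaction. Its computed value is a bond order of 1.38 for C5-O8.

Which partner gives electrons? The substrate has given up charge at the transition state, and the fluorobenzyl bromide has taken up charge at the saddle point.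

Back to the opening question. The neural network potential OrbMol v2 produced structures and energies. For the energy: barriers count from the partners' complex, in gas-phase free energy (298 K and 1 atm, low modes after Grimme), where nothing else is named. For this step the calculation puts the climb at a barrier of 14.0 kcal/mol. The path began from a single starting conformer. The potential was built to copy ωB97M-V in def2-TZVPD.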